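The bonds to reckon with carry the atom labels of this drawing: `[N-:8]=[N+:6]=[O:2].C[C:3]#[C:1]c1ccoc1>>C[c:3]1[n:8][n:6][o:2][c:1]1-c1ccoc1`. The step drawn here, read from left to right, is a 1,3-dipolar cycloaddition of nitrous oxide to an alkyne. Two bonds have to be made, O2-C1 and N8-C3, and each joins an end of the nitrous oxide to a carbon of the triple bond. The nitrous oxide is a chain of three atoms: N8 at one end with the formal negative charge, N6 in the middle with the formal positive charge, and O2 at the other end, with double bonds drawn from N8 to N6 and from N6 to O2. The alkyne has C1 and C3 joined by a triple bond, and neither carbon bears hydrogen. C3 carries a methyl group. C1 carries a furan ring, joined through a ring carbon that has one carbon between it and the ring oxygen. O2-N6 drops to a single bond. C1-C3, drawn triple in the alkyne, ends as a bond of the new ring, and N6-N8 stands in that ring as well. What is new in the product is a five-membered ring of O2, N6, N8, C3 and C1, drawn with no formal charges; C1 now bears O2 and the furan ring, and C3 bears N8 and the methyl group. In this class two molecules meet at the saddle point; level, geometries and harmonic frequencies: B3LYP-D3(BJ)/def2-SVP; ideal gases, 298.15 K, 1 atm each; barriers count from the separated molecules. Zero-point energy, thermal enthalpy and entropy all change on the way up; the first two changes, and minus the temperature times the third, make the electronic barrier a free energy of activation. This step has an electronic barrier of 24.4 kcal/mol; in free energy it stands at 36.5 kcal/mol: a correction of +12.1 kcal/mol. Two molecules become one unit at the saddle point, so free motion turns into vibration: the entropy term alone comes to +12.1 kcal/mol. The class is counted over 119 steps: their median correction is +11.0 kcal/mol, and four in five of them fall between +10.5 kcal/mol and +12.3 kcal/mol; the step told here lies inside that range. With only the electronic barrier of a further step in hand: add 11.0 kcal/mol, keep 1.3 kcal/mol as margin; at least four of five counted steps lay inside. Here: 35.4 kcal/mol by the sum, 36.5 kcal/mol by the calculation: 1.1 kcal/mol apart, inside the margin.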